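Begin at the reactant end of the path, before any bond has started to change. The reaction as drawn is `C[C:4]1(C)[C:2](=O)[O:5][C@@H:3]1C1CC1>>C[C:4](C)=[C:2]=O.C1CC1[CH:3]=[O:5]`. The step drawn here, read from left to right, is a [2+2] cycloreversion of a beta-lactone to a ketene and a carbonyl compound.

The starting material is `C[C:4]1(C)[C:2](=O)[O:5][C@@H:3]1C1CC1`, a cyclic ester whose ring has four atoms. Faced with a small lactone like this, I look at what hangs on each ring atom and then walk round the ring. C2 is the carbonyl carbon and is bonded to the ring oxygen O5. O5 is bonded to C3, C3 to C4, and C4 back to C2, which closes the ring. C2 carries the carbonyl oxygen, and that oxygen stays on C2 through the whole step. C4 carries two methyl groups and has no hydrogen. C3 carries one hydrogen and a cyclopropyl group, and it is the one stereocentre of the molecule as drawn. The cyclopropyl group is a ring of three carbons, attached to C3 through one of them. It comes through the step untouched, and so do the two methyl groups on C4.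

Now the bonds. Two bonds of the lactone ring break: C4-C3 and O5-C2. They are opposite sides of the ring and share no atom. The remaining two ring bonds stay, and each changes its character. C4-C2 rises to a double bond, and C3-O5 rises to a double bond.

Split the ring along those two lines and one molecule becomes two. One fragment holds C4 and C2, with the two methyl groups and the carbonyl oxygen. That is dimethylketene, `C[C:4](C)=[C:2]=O`, in which C2 is double-bonded both to C4 and to its oxygen. The other fragment holds C3 and O5, with the hydrogen and the cyclopropyl group. That is cyclopropanecarbaldehyde, `[O:5]=[CH:3]C1CC1`, in which C3 is the aldehyde carbon and O5, once the ring oxygen, is the aldehyde oxygen. C3 is a stereocentre in the lactone and has stopped being one in the aldehyde.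

With both ends of the path in view, how far have C4-C3 and O5-C2 come at the saddle point between them?

How far a bond has come means the share that it has made of its change in Wiberg bond order between the path's two ends; energies are electronic, at B3LYP-D3(BJ)/def2-SVP, in the gas phase, counted from the minimum at the reactant end of the path. The barrier comes to 52.6 kcal/mol, the reaction energy to +24.7 kcal/mol. The saddle point has C4-C3 at 2.52 Å (bond order 0.25) and O5-C2 at 1.65 Å (bond order 0.57). 60%: so far, on the mean, the two breaking bonds have come at the saddle point; over 143 steps of the class, computed alike, the median is 62%, and the middle eight tenths run from 55% to 68%: this step lies inside that span. Of these steps the half with a reaction energy of +25.4 kcal/mol or under has its saddle points at a median of 57%, the other half at 65%: in this class the bonds have come less far at the saddle points of the less uphill steps; this step is of the less uphill half. Taken class by class, 87 classes computed alike: the classes' saddle points lie at a median of 27% in the third with the most downhill median reaction energies (-107.9 kcal/mol to -31.5 kcal/mol), 39% in the middle third, 51% in the third at the uphill end (-9.5 kcal/mol to +39.7 kcal/mol); this step's class, at +25.4 kcal/mol, belongs to the last third; for related steps textbooks know this direction, the more downhill the earlier the saddle point, as the Hammond postulate.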